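Exam question: trace the reaction `C[N-:2][N+:9]#[C:7]C(F)(F)F.C[C:8](C)=[CH:5]C1CC1>>C[N:2]1[N:9]=[C:7](C(F)(F)F)[C@@H:5](C2CC2)[C:8]1(C)C` along its path, and state where its transition state lies, how high its barrier is and what its reaction energy is.

Two bonds have to be made, C7-C5 and N2-C8. Nothing has to be broken outright: in the drawing, C5-C8 drops to a single bond and C7-N9 drops to a double bond. The step drawn here, read from left to right, is a 1,3-dipolar cycloaddition of a nitrile imine to an alkene.

One partner is `C[N-:2][N+:9]#[C:7]C(F)(F)F`. Its C7 carries the trifluoromethyl group and is triply bonded to N9, which bears the formal positive charge; N2 bears the formal negative charge and a methyl group. The other partner is `C[C:8](C)=[CH:5]C1CC1`. Its C8 carries two methyl groups, and its C5 carries a hydrogen and a cyclopropyl group, a ring of three carbons. C7 bonds to C5, and N2 bonds to C8. The product `C[N:2]1[N:9]=[C:7](C(F)(F)F)[C@@H:5](C2CC2)[C:8]1(C)C` holds a ring of five atoms, N2, N9, C7, C5 and C8, with the trifluoromethyl group on C7, the cyclopropyl group on C5, two methyl groups on C8 and one methyl group on N2. N9 is joined to C7 by a double bond in this ring.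

The path can now be followed from the reactant end. The setting, unless another is named: electronic energy, B3LYP-D3(BJ)/def2-SVP, the gas phase, with a barrier measured from the complex of the two partners. By bond order is meant the Wiberg bond order in the IAO basis. The atoms to watch are C7 and C5 on one side of the ring to be, and N2 and C8 on the other. In the calculation, 2% of the way along the stretch of the path in which the bonds change, the electronic energy at B3LYP-D3(BJ)/def2-SVP in the gas phase lies 7.4 kcal/mol above the complex of the two partners; C7-C5 measures 2.61 Å (bond order 0.06), N2-C8 measures 2.80 Å (0.05).

Where does the transition state lie? The transition state comes at 26% of the stretch of the path in which the bonds change. How high is the barrier? Its height is a barrier of 10.2 kcal/mol at B3LYP-D3(BJ)/def2-SVP in the gas phase, in electronic energy, above the complex of the two partners. The same saddle point carries a barrier of 12.7 kcal/mol at ωB97M-V/def2-TZVP//B3LYP-D3(BJ)/def2-SVP in the gas phase, in electronic energy, above the complex of the two partners. How far have the bond changes come at the transition state? Judged by how far the bond changes have come at the transition state, 20% on average (under 40% early, over 60% late), the transition state is early; the per cent of the stretch says where it lies on the way, which is another measure. Along the path the bonds change in one stage.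

On the product side of the saddle point, the atoms to read are again C7 with C5 and N2 with C8. There, 75% of the way along the stretch of the path in which the bonds change, the electronic energy at B3LYP-D3(BJ)/def2-SVP in the gas phase lies 21.0 kcal/mol below the complex of the two partners; C7-C5 measures 1.67 Å (bond order 0.89), N2-C8 measures 2.02 Å (0.66). From the point at 75% of that stretch the energy has 41.5 kcal/mol yet to fall to the minimum at the product end of the path. The step has a -62.5 kcal/mol reaction energy at B3LYP-D3(BJ)/def2-SVP in the gas phase, in electronic energy, between the minima at the two ends of the path.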